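`O=[C:2]1[CH:5]=[CH:3][C@:1]1(F)C1OCCO1`

Start with what hangs on the ring. The four-membered ring holds the carbonyl carbon C2, then C5 and C3, each with one hydrogen and joined by the ring double bond, and then C1. C1 carries no hydrogen: it bears a fluorine and a cyclic acetal group, and it is bonded to both C2 and C3 in the ring. The carbon next to the carbonyl is therefore the one with all the substituents. The carbonyl oxygen on C2 is the only other heteroatom on the ring.

On the page the step is `O=[C:2]1[CH:5]=[CH:3][C@:1]1(F)C1OCCO1>>O=[C:2]=[CH:5]/[CH:3]=[C:1](/F)C1OCCO1`. The step drawn here, read from left to right, is an electrocyclic ring opening of a cyclobutenone to a vinylketene.

Set the two sides against each other. C2-C1 breaks. C2-C5 rises to a double bond. C3-C1 rises to a double bond as well. C5-C3 drops to a single bond. C2 is now the middle carbon of the ketene, with the oxygen on one side and C5 on the other. The fluorine and the acetal group stay on C1, and the acetal ring itself is the same on both sides. No atom is gained or lost, so this is one molecule rearranging.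

What would one expect from this drawing alone? The forecaster reasoned that one bond cleavage and one reorganisation of electrons would leave nothing else to stage the step. It expected a single smooth ascent and descent through one transition state. It also expected that transition state to sit near the middle of the path, with the breaking bond stretched but still present. The forecaster reasoned that the fluorine on C1 would turn outward during the opening. Its lone pair should then mix with the growing pi system and lower the barrier relative to a bare ring. The forecaster concluded that the barrier would be the plain cost of opening such a ring minus that help from fluorine.

Now follow the molecule along the path, from the ring end. Energies are given in electronic energy at B3LYP-D3(BJ)/def2-SVP in the gas phase, unless something else is named, and a barrier is counted from the minimum at the reactant end of the path. The bond orders are of Wiberg's kind, in the IAO basis. The bond to watch is C2-C1, the one that has to break. For that link, at 4% of the stretch of the path in which the bonds change the electronic energy at B3LYP-D3(BJ)/def2-SVP in the gas phase is 4.5 kcal/mol above the minimum at the reactant end of the path, with C2-C1 at 1.66 Å (bond order 0.82).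

The next thing a chemist wants to know is where the top of the climb sits. Where does the transition state lie? The transition state lies at 70% of the stretch of the path in which the bonds change. At what point on the stretch is the breaking bond midway through its change? C2-C1 reaches half of its change at 62% of that stretch. The blind forecast that the transition state would be central does not hold: judged by how far the bond changes have come, the transition state is late.

Then comes the height of that saddle point. The climb comes out as a barrier of 22.9 kcal/mol in electronic energy above the minimum at the reactant end of the path at B3LYP-D3(BJ)/def2-SVP in the gas phase. Beside it stands a barrier of 27.6 kcal/mol in electronic energy above the minimum at the reactant end of the path at ωB97M-V/def2-TZVP//B3LYP-D3(BJ)/def2-SVP in the gas phase. On the height, the blind forecast of 26.0 kcal/mol for the barrier in electronic energy above the minimum at the reactant end of the path at B3LYP-D3(BJ)/def2-SVP in the gas phase came out 3.1 kcal/mol too high. Turning to the shape of the path, the blind forecast that the path would run in one stage holds: along the path the bonds change in one stage.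

Now look at the same link once more, just across the saddle point. There, at 74% of the stretch of the path in which the bonds change the electronic energy at B3LYP-D3(BJ)/def2-SVP in the gas phase is 22.7 kcal/mol above the minimum at the reactant end of the path, with C2-C1 at 2.20 Å (bond order 0.30). At 74% of that stretch the path is not yet at its end: the energy there lies 30.0 kcal/mol above the minimum at the product end of the path. The ring opening has a reaction energy in electronic energy between the minima at the two ends of the path at B3LYP-D3(BJ)/def2-SVP in the gas phase that comes to -7.3 kcal/mol.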